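The ring in which the bonds change holds five atoms at the saddle point of this step, `C[C:6](C)=[N+:1]=[N-:9].Clc1ccc(C[C:2]#[CH:5])cc1>>C[C:6]1(C)[N:1]=[N:9][CH:5]=[C:2]1Cc1ccc(Cl)cc1`: C6, N1, N9, C5 and C2. As drawn, from left to right, this step is a 1,3-dipolar cycloaddition of a diazo compound to an alkyne. A sceptic begins with what the drawing itself demands. Two bonds form, C6-C2 and N9-C5. C6-N1 drops to a single bond. C2-C5, triple in `[CH:5]#[C:2]Cc1ccc(Cl)cc1`, stands double in `C[C:6]1(C)[N:1]=[N:9][CH:5]=[C:2]1Cc1ccc(Cl)cc1`. C6 carries two methyl groups, C2 carries the methylene group with the chlorophenyl ring, and C5 keeps its hydrogen.

The next thing to ask is where the structures behind any energy come from. The saddle point and the minima on both sides were optimised at B3LYP-D3(BJ)/def2-SVP, and every other level here is a single point on those geometries. That leaves three open questions. How high is the barrier at the level of the geometry? What does each other level give for this same saddle point? And how many kilocalories lie between each of those values and the value at the geometry's own level?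

Unless something else is named, barriers are counted from the separated molecules and given in electronic energy, in the gas phase, at B3LYP-D3(BJ)/def2-SVP. The calculation arrives at a barrier of 9.6 kcal/mol in electronic energy above the separated molecules at B3LYP-D3(BJ)/def2-SVP in the gas phase. What happens when the basis set is exchanged and the rest of the name stays? On those geometries the answer is a barrier of 8.0 kcal/mol in electronic energy above the separated molecules at B3LYP-D3(BJ)/6-31G(d)//B3LYP-D3(BJ)/def2-SVP in the gas phase. And what of another functional on the basis set of the geometry? Here the answer is a barrier of 12.4 kcal/mol in electronic energy above the separated molecules at ωB97X-D/def2-SVP//B3LYP-D3(BJ)/def2-SVP in the gas phase. Three levels remain, and they share one basis set. The first of them brings a barrier of 11.1 kcal/mol in electronic energy above the separated molecules at PBE0-D3(BJ)/def2-TZVP//B3LYP-D3(BJ)/def2-SVP in the gas phase. The second brings a barrier of 15.0 kcal/mol in electronic energy above the separated molecules at M06-2X/def2-TZVP//B3LYP-D3(BJ)/def2-SVP in the gas phase. The third brings a barrier of 12.9 kcal/mol in electronic energy above the separated molecules at ωB97M-V/def2-TZVP//B3LYP-D3(BJ)/def2-SVP in the gas phase.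

Now the reaction energies, which ask about the two ends of the step and leave the saddle point aside. The geometry's own level assigns the step a reaction energy that comes to -57.6 kcal/mol in electronic energy between the separate, relaxed molecules of the two sides at B3LYP-D3(BJ)/def2-SVP in the gas phase. With the basis set exchanged, the same geometries yield a reaction energy that comes to -61.5 kcal/mol in electronic energy between the separate, relaxed molecules of the two sides at B3LYP-D3(BJ)/6-31G(d)//B3LYP-D3(BJ)/def2-SVP in the gas phase. The other functional on the geometry's basis set yields a reaction energy that comes to -63.8 kcal/mol in electronic energy between the separate, relaxed molecules of the two sides at ωB97X-D/def2-SVP//B3LYP-D3(BJ)/def2-SVP in the gas phase. The three levels with the shared basis set remain once more. The first has a reaction energy that comes to -62.4 kcal/mol in electronic energy between the separate, relaxed molecules of the two sides at PBE0-D3(BJ)/def2-TZVP//B3LYP-D3(BJ)/def2-SVP in the gas phase. The second has a reaction energy that comes to -55.4 kcal/mol in electronic energy between the separate, relaxed molecules of the two sides at M06-2X/def2-TZVP//B3LYP-D3(BJ)/def2-SVP in the gas phase. The third has a reaction energy that comes to -60.8 kcal/mol in electronic energy between the separate, relaxed molecules of the two sides at ωB97M-V/def2-TZVP//B3LYP-D3(BJ)/def2-SVP in the gas phase.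

That leaves the last question, which a sceptic asks of each barrier in turn: how many kilocalories, and in which direction? For the exchanged basis set, with B3LYP-D3(BJ)/def2-SVP as the reference, B3LYP-D3(BJ)/6-31G(d)//B3LYP-D3(BJ)/def2-SVP gives a barrier, counted from the separated molecules, that is 1.6 kcal/mol lower, in electronic energy in the gas phase. For the other functional on the geometry's basis set, with B3LYP-D3(BJ)/def2-SVP as the reference, ωB97X-D/def2-SVP//B3LYP-D3(BJ)/def2-SVP gives a barrier, counted from the separated molecules, that is 2.8 kcal/mol higher, in electronic energy in the gas phase. The three levels with the shared basis set come in the order used above. To start with, with B3LYP-D3(BJ)/def2-SVP as the reference, PBE0-D3(BJ)/def2-TZVP//B3LYP-D3(BJ)/def2-SVP gives a barrier, counted from the separated molecules, that is 1.5 kcal/mol higher, in electronic energy in the gas phase. Next, with B3LYP-D3(BJ)/def2-SVP as the reference, M06-2X/def2-TZVP//B3LYP-D3(BJ)/def2-SVP gives a barrier, counted from the separated molecules, that is 5.4 kcal/mol higher, in electronic energy in the gas phase. Finally, with B3LYP-D3(BJ)/def2-SVP as the reference, ωB97M-V/def2-TZVP//B3LYP-D3(BJ)/def2-SVP gives a barrier, counted from the separated molecules, that is 3.3 kcal/mol higher, in electronic energy in the gas phase.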